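The bonds that form and break belong to this step, in which a benzothiophene aldehyde meets a ruthenium hydride complex: `FC(F)(F)c1ccc(-c2sc3ccccc3c2[CH:3]=[O:2])cc1.[RuH:5]<-1<-2<-3<-4<-56(<-[c]7(C)[cH]5[cH]4[c]3([cH]2[cH]71)C(C)C)<-[NH:4](CC[O]6)C>>FC(F)(F)c1ccc(-c2sc3ccccc3c2[CH2:3][OH:2])cc1.[Ru:5]<-1<-2<-3<-4<-56(<-[c]7([cH]5[cH]1[c]4(C(C)C)[cH]3[cH]27)C)[O]CC[N:4]6C`. By the drawing, C3-H5 and O2-H4 form while Ru5-H5 and N4-H4 break. The step is the reduction of a carbonyl group by a ruthenium hydride and the amine bound beside it. The aldehyde group C3-O2 sits on the thiophene ring of the benzothiophene, and the neighbouring ring carbon carries a phenyl group with a trifluoromethyl group in the para position. At the start Ru5 bears cymene and an amino alkoxide. Structures and energies were obtained with OrbMol v2, a neural network potential. Arrows mark ligand atoms that lend electrons to the metal, and neighbouring carbons with arrows are held side-on as one unit. Read that way, the six ring carbons of cymene act as one unit on Ru5, and that ring bears its methyl and isopropyl groups. The amino alkoxide closes a five-membered chelate ring with Ru5 through N4 and its oxygen, and N4 also bears a methyl group and H4. H5 is the hydride on Ru5. After the step, Ru5 carries cymene and the same chelate, now an amido alkoxide, and C3 and O2 belong to a primary alcohol group.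

The drawing leaves several matters open. Do the partners lie apart before the step or after it? The two molecules lie together as a single complex at the start and at the end. Does H5 arrive at C3 before H4 sets out, or do the hydrogens travel as one event? The hydride still bridges metal and carbon at the saddle point, nearer to carbon, while the proton is on the move.

The hydride bridge reads as follows. At the saddle point Ru5-H5 stands at 1.99 Å, and C3-H5 comes to 1.19 Å in the transition state. The proton's path gives the next pair. At the saddle point N4-H4 measures 1.14 Å, and O2-H4 reads 1.40 Å at the transition state. The chelate and the carbonyl group supply further lengths. Ru5-N4 comes to 2.11 Å in the transition state, and at the saddle point O2-C3 reads 1.33 Å. The angles at the travelling hydrogens complete the shape. The angle Ru5-H5-C3 measures 150° in the transition state, and the angle N4-H4-O2 is 171° at the transition state. Bond lengths at the start and the end are left out, as too few were checked.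

Does the path pause between the hydrogen transfers? A stop on the way, at an ion pair in which only the hydride has moved, is not ruled out by this method, and it would mean a second saddle point.

What does the climb cost, and where does the path end? OrbMol v2 approximates ωB97M-V/def2-TZVPD; a small network trained at that level on similar steps corrected its electronic energies. The electronic energies include no zero-point energy, and a hydrogen moves in this step. Barriers are counted from the first minimum, as gas-phase electronic energy. This step has a barrier that comes to 11.9 kcal/mol. Only one starting conformer and arrangement of the partners was followed. The end lies 5.1 kcal/mol below the start.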